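Which bonds have to be made and broken is read from the labelled reaction `O=[C:8]1[CH2:1][C@@H:7](c2ccccc2Cl)[O:6]1>>O=[C:8]=[CH2:1].Clc1ccccc1[CH:7]=[O:6]`. As drawn, from left to right, this step is a [2+2] cycloreversion of a beta-lactone to a ketene and a carbonyl compound. The reactant `O=[C:8]1[CH2:1][C@@H:7](c2ccccc2Cl)[O:6]1` is a lactone whose ring has four members, three carbons and one oxygen. The ring oxygen O6 links the carbonyl carbon C8 to C7, and the methylene carbon C1 joins C8 to C7 along the other edge of the ring. C8 also carries the carbonyl oxygen outside the ring. C7 is the stereocentre of the reactant; it carries one hydrogen and an aryl group, a phenyl ring with chlorine on the carbon ortho to the point of attachment. Two bonds break: C1-C7 and O6-C8. No pair of atoms that is unbonded in the reactant becomes bonded on the product side. C1-C8 rises to a double bond, and C7-O6 rises to a double bond. The ketene `[CH2:1]=[C:8]=O` holds C1 and C8, with the carbonyl oxygen on C8. The aldehyde `[O:6]=[CH:7]c1ccccc1Cl` holds C7 and O6, with the hydrogen and the aryl group on C7, which is a stereocentre no longer. Both levels are run on one set of geometries, from B3LYP-D3(BJ)/def2-SVP; by reaction energy is meant the difference between the separate, relaxed molecules of the two sides; the comparison is of electronic energies in the gas phase. For this step the calculation gives a reaction energy of 29.7 kcal/mol at M06-2X/def2-TZVP and of 31.0 kcal/mol at ωB97M-V/def2-TZVP; the shift is +1.3 kcal/mol. In this class, with 167 steps counted, the shift has a median of +1.6 kcal/mol, eight of ten from +1.0 kcal/mol to +2.1 kcal/mol; this step is among those counted and lies inside that span. Given a further step of the class, the reaction energy at ωB97M-V/def2-TZVP is estimated as the one at M06-2X/def2-TZVP plus 1.6 kcal/mol, give or take 0.6 kcal/mol, as far as that span reaches from the median; the margin tells how well the one level can stand in for the other in this class, not how accurate either is. For this step the rule yields 29.7 kcal/mol plus 1.6 kcal/mol, that is 31.3 kcal/mol; at ωB97M-V/def2-TZVP the calculation gives 31.0 kcal/mol, a gap of 0.3 kcal/mol, inside the margin.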